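Bonds to track in `Brc1ccc(/[CH:6]=[CH:7]/[CH2:2][SiH3:1])cc1>>Brc1ccc([C@H:6]([SiH3:1])[CH:7]=[CH2:2])cc1`: Si1-C6 forms and Si1-C2 breaks. The step drawn here, read from left to right, is a 1,3-silyl shift of an allylsilane.

Reading the left side: Si1 is bonded to the methylene carbon C2, C2 is joined to C7, and C7 has a double bond to C6, the carbon that holds the bromophenyl ring. Reading the right side: Si1 is bonded to C6, C6 still holds the ring, and C7 carries a double bond out to C2, now a methylene end. Silicon has gone from one end of the three-carbon chain to the other. C7-C6 drops to a single bond. C2-C7 rises to a double bond. The ring and its bromine look the same on both sides of the arrow.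

Now what goes into these notes. How high is the saddle point between those two structures? When somebody quotes "the barrier", which energy and which zero are meant? How far does the figure move across levels? And where does the step land? Later me: keep these numbers apart.

Convention for everything below: unless something else is named, an energy here is an electronic energy at ωB97M-V/def2-TZVP on geometries from B3LYP-D3(BJ)/def2-SVP in the gas phase, and a barrier is counted from the reactant at its lowest located minimum.

For the move of silicon from C2 to C6, the calculation gives a 47.2 kcal/mol barrier in electronic energy above the reactant at its lowest located minimum at ωB97M-V/def2-TZVP//B3LYP-D3(BJ)/def2-SVP in the gas phase.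

That is one figure for one saddle point, and the same saddle point carries others beside it. What happens across the levels? Side by side, on the geometries optimised at B3LYP-D3(BJ)/def2-SVP, the saddle point's and those of the minima on both sides, the barrier in electronic energy above the reactant at its lowest located minimum in the gas phase comes to 48.0 kcal/mol at B3LYP-D3(BJ)/def2-SVP, 48.1 kcal/mol at B3LYP-D3(BJ)/6-31G(d), 46.7 kcal/mol at B3LYP-D3(BJ)/def2-TZVP, 47.3 kcal/mol at M06-2X/6-31G(d) and 47.2 kcal/mol at ωB97M-V/def2-TZVP.

Each of these can also be read against the level that made the geometries, one pair at a time. For the first pair, going from B3LYP-D3(BJ)/def2-SVP to B3LYP-D3(BJ)/6-31G(d)//B3LYP-D3(BJ)/def2-SVP, in electronic energy in the gas phase, moves the barrier, counted from the reactant at its lowest located minimum, by 0.1 kcal/mol, which counts as about the same. For the second pair, going from B3LYP-D3(BJ)/def2-SVP to B3LYP-D3(BJ)/def2-TZVP//B3LYP-D3(BJ)/def2-SVP, in electronic energy in the gas phase, lowers the barrier, counted from the reactant at its lowest located minimum, by 1.3 kcal/mol. For the third pair, going from B3LYP-D3(BJ)/def2-SVP to M06-2X/6-31G(d)//B3LYP-D3(BJ)/def2-SVP, in electronic energy in the gas phase, moves the barrier, counted from the reactant at its lowest located minimum, by 0.7 kcal/mol, which counts as about the same.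

Last question: where does the step lead, with silicon on C6 and the new terminal double bond in place?

The step has a reaction energy in electronic energy between the minima at the two ends of the path at B3LYP-D3(BJ)/def2-SVP in the gas phase that comes to 6.5 kcal/mol.

It also has a reaction energy in electronic energy between the minima at the two ends of the path at ωB97M-V/def2-TZVP//B3LYP-D3(BJ)/def2-SVP in the gas phase that comes to 4.6 kcal/mol.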